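Before any number is quoted, what has to happen in `Clc1ccccc1[C@H:1]([O:4][CH:9]=[CH2:6])[CH:5]=[CH2:3]`? C6-C3 forms between the two terminal methylene carbons, and O4-C1 breaks at the carbon that bears the chlorophenyl ring. Around them, C9-O4 rises to a double bond and C1-C5 rises to a double bond, while C6-C9 drops to a single bond and C5-C3 drops to a single bond. The outcome is the aldehyde `Clc1ccccc1/[CH:1]=[CH:5]/[CH2:3][CH2:6][CH:9]=[O:4]`. The reacting atoms form a ring of six atoms at the transition state, in the shape of a chair.

How high is the saddle point, and in which sense of the word? A convention has to be fixed beforehand: what follows is electronic energy at ωB97M-V/def2-TZVP on geometries from B3LYP-D3(BJ)/def2-SVP in the gas phase wherever nothing else is named, with each barrier counted from the reactant at its lowest located minimum. In that convention the climb appears as a barrier in electronic energy above the reactant at its lowest located minimum at ωB97M-V/def2-TZVP//B3LYP-D3(BJ)/def2-SVP in the gas phase that comes to 31.4 kcal/mol.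

What does the bare electronic energy leave out? The vibrations come next, and with them the calculation finds a barrier in electronic energy with zero-point energy above the reactant at its lowest located minimum at ωB97M-V/def2-TZVP//B3LYP-D3(BJ)/def2-SVP in the gas phase that comes to 29.9 kcal/mol. Thermal terms are then added, and the result is a barrier in enthalpy above the reactant at its lowest located minimum at ωB97M-V/def2-TZVP//B3LYP-D3(BJ)/def2-SVP in the gas phase that comes to 29.6 kcal/mol. The free energy of activation is the free energy of the transition state minus that of the reactant, the quantity that enters a rate expression. For this rearrangement it is a barrier in free energy (harmonic, 1 atm) above the reactant at its lowest located minimum at ωB97M-V/def2-TZVP//B3LYP-D3(BJ)/def2-SVP in the gas phase that comes to 30.5 kcal/mol. Does the handling of the softest vibrations matter? On the geometry's own level, going from electronic energy to free energy (low modes after Grimme, 1 atm) at B3LYP-D3(BJ)/def2-SVP in the gas phase lowers the barrier, counted from the reactant at its lowest located minimum, by 1.1 kcal/mol. And the standard state? With both choices made, the step has a barrier in free energy (low modes after Grimme, 1 M) above the reactant at its lowest located minimum at ωB97M-V/def2-TZVP//B3LYP-D3(BJ)/def2-SVP in the gas phase that comes to 30.3 kcal/mol.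

What if the geometries stay and only the level changes? Side by side, with the saddle point and the minima on both sides kept as optimised at B3LYP-D3(BJ)/def2-SVP, the barrier in electronic energy above the reactant at its lowest located minimum in the gas phase comes to 25.4 kcal/mol at B3LYP-D3(BJ)/def2-SVP, 23.2 kcal/mol at B3LYP-D3(BJ)/def2-TZVP, 30.5 kcal/mol at ωB97X-D/6-311+G(d,p), 33.0 kcal/mol at ωB97X-D/def2-SVP and 31.4 kcal/mol at ωB97M-V/def2-TZVP. Each of these can be set against the level of the geometry. With the basis set changed, in electronic energy in the gas phase, the change from B3LYP-D3(BJ)/def2-SVP to B3LYP-D3(BJ)/def2-TZVP//B3LYP-D3(BJ)/def2-SVP lowers the barrier, counted from the reactant at its lowest located minimum, by 2.2 kcal/mol. With the functional changed, in electronic energy in the gas phase, the change from B3LYP-D3(BJ)/def2-SVP to ωB97X-D/def2-SVP//B3LYP-D3(BJ)/def2-SVP raises the barrier, counted from the reactant at its lowest located minimum, by 7.6 kcal/mol. With both changed, in electronic energy in the gas phase, the change from B3LYP-D3(BJ)/def2-SVP to ωB97X-D/6-311+G(d,p)//B3LYP-D3(BJ)/def2-SVP raises the barrier, counted from the reactant at its lowest located minimum, by 5.1 kcal/mol.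

Which question remains? The medium. For toluene in one continuum model, going from the gas phase to a conductor-like polarizable continuum model of toluene at B3LYP-D3(BJ)/def2-SVP, in electronic energy, moves the barrier, counted from the reactant at its lowest located minimum, by 0.9 kcal/mol, which counts as about the same. In the other model of the same solvent, going from the gas phase to the SMD (solvation model based on density) continuum model of toluene at B3LYP-D3(BJ)/def2-SVP, in electronic energy, lowers the barrier, counted from the reactant at its lowest located minimum, by 1.6 kcal/mol. For acetonitrile, going from the gas phase to a conductor-like polarizable continuum model of acetonitrile at B3LYP-D3(BJ)/def2-SVP, in electronic energy, lowers the barrier, counted from the reactant at its lowest located minimum, by 1.8 kcal/mol. Finally, going from the gas phase to the SMD (solvation model based on density) continuum model of acetonitrile at B3LYP-D3(BJ)/def2-SVP, in electronic energy, lowers the barrier, counted from the reactant at its lowest located minimum, by 2.2 kcal/mol.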